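Student: In `CC(C)(C)[C:9](c1ccc(Cl)cc1)=[O+:7][BH3-:6]>>CC(C)(C)[C@H:9](c1ccc(Cl)cc1)[O:7][BH2:6]`, which bonds change, and what does the calculation say of the step?

Tutor: The bond to make is H6-C9, and the bond to break is B6-H6. The step drawn here, read from left to right, is a hydride shift from boron to carbon in the Lewis adduct of a borane and a carbonyl compound. Take the left side. It is a single molecule: para-chlorophenyl tert-butyl ketone with a borane attached at its carbonyl oxygen, so O7 is bonded to B6 and doubly bonded to C9. As drawn, O7 bears a formal positive charge and B6 a formal negative charge. B6 holds three hydrogens, H6 among them. C9 carries the tert-butyl group and the para-chlorophenyl ring, and it has no hydrogen. The chlorine stands on the ring carbon opposite the one attached to C9.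

The right side is also a single molecule, an alkoxyborane, in which the oxygen of a secondary alcohol is attached to boron. The former H6 is now bonded to C9, and C9-O7 drops to a single bond. B6 has two hydrogens here, and both B6 and O7 are drawn with no formal charge. C9 has three neighbours on the left and four on the right. Those four are all different, which makes C9 a stereocentre in the product, and the drawing gives it one definite configuration.

The level is B3LYP-D3(BJ)/def2-SVP in the gas phase, for geometries and harmonic frequencies too; a reaction energy here is the product side's energy less the reactant side's, taken between the reactant and the product, each at its lowest located minimum; the class is one in which one molecule becomes another. For this step the calculation gives a reaction energy of -36.7 kcal/mol in electronic energy and of -34.5 kcal/mol with zero-point energy: its correction is +2.2 kcal/mol. Zero-point energy is what vibrations hold even at absolute zero; as many molecules leave as entered, and what changes is how stiff the vibrations are. Whatever the class, over 14,077 computed steps in which one molecule becomes another, the largest with 26 non-hydrogen atoms, the correction has a median of 0.0 kcal/mol, and four in five lie between -0.9 kcal/mol and +1.8 kcal/mol; so a step of no known class is estimated by its electronic reaction energy unchanged, with 1.8 kcal/mol as the margin. In this class by itself 253 steps are counted: a median correction of +2.6 kcal/mol, with four in five from +2.1 kcal/mol to +2.8 kcal/mol; this step's own correction lies inside that range. The reaction energy with zero-point energy of a further step of this class is estimated by its electronic reaction energy plus 2.6 kcal/mol, the margin being 0.5 kcal/mol (how far that range reaches from its median); the margins told here describe the correction's spread, not the reaction energy's accuracy. Here the rule by the count of molecules leaves -36.7 kcal/mol as it stands, and the calculation gives -34.5 kcal/mol: a gap of 2.2 kcal/mol, outside that rule's margin of 1.8 kcal/mol. With the class's median instead, -36.7 kcal/mol plus 2.6 kcal/mol makes -34.1 kcal/mol, 0.4 kcal/mol away from the computed -34.5 kcal/mol, inside the class's margin of 0.5 kcal/mol; here the class's rule comes nearer.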